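Read as drawn, the reaction `COC[C:2](=[O:7])[N:9](C)[Si:5](C)(C)C>>COC/[C:2]([O:7][Si:5](C)(C)C)=[N:9]\C` has three groups beside its reacting atoms: a methoxymethyl group on C2, and a methyl group and a trimethylsilyl group on N9. The step drawn here, read from left to right, is a 1,3-shift of a silyl group from nitrogen to oxygen.

The reactant `COC[C:2](=[O:7])[N:9](C)[Si:5](C)(C)C` is an amide whose nitrogen carries silicon. C2 bears a double bond to O7, a single bond to N9 and a single bond to the methylene carbon of the side chain. That methylene carbon is joined to an ether oxygen, which in turn bears a methyl group. N9 has three single bonds, to C2, to Si5 and to its methyl carbon. Si5 is bonded to N9 and to three methyl groups. O7 is bonded to C2 alone, and O7 and Si5 share no bond in the reactant: the chain that links them runs through C2 and N9. Neither molecule on the two sides of the arrow contains a ring or carries a formal charge, and the two are isomers.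

Four bonds change among these atoms. The Si5-N9 bond breaks and the new Si5-O7 bond forms. The C2-O7 bond drops to a single bond, and the N9-C2 bond rises to a double bond. The product `C/[N:9]=[C:2](\COC)[O:7][Si:5](C)(C)C` is a silyl imidate: O7 now bears C2 and Si5, and N9 now bears the double bond to C2 and its methyl group. The methoxymethyl side chain, the methyl group on N9 and the three methyl groups on Si5 keep their bonds, and no bond to hydrogen changes.

B3LYP-D3(BJ)/def2-SVP, gas phase, for energies, geometries and harmonic frequencies alike; in this class one molecule passes through the saddle point, and both barriers count from the reactant at its lowest located minimum. The energy that vibrations keep at absolute zero, the zero-point energy, differs between starting point and saddle point: that difference is added. 17.9 kcal/mol in electronic energy, 17.2 kcal/mol with zero-point energy: a correction of -0.7 kcal/mol. 104 reactions of the class are counted: their median correction is -0.5 kcal/mol, and four of five run from -0.8 kcal/mol to -0.3 kcal/mol. Among these reactions a correction of -0.5 kcal/mol brought the electronic barrier to the one with zero-point energy, within a margin of 0.3 kcal/mol, in at least four cases in five. 17.9 kcal/mol less 0.5 kcal/mol leaves 17.4 kcal/mol; computed: 17.2 kcal/mol; the gap, 0.2 kcal/mol, lies inside the margin.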